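Look first at what is drawn on the board. You have `O=[C:8]=[CH:9]Br` and `FC(F)C[CH:1]=[O:6]`. In the ketene, C8 carries the oxygen and is double-bonded to C9, and C9 carries a bromine and a hydrogen. In the aldehyde, C1 carries a hydrogen and a difluoroethyl chain and is double-bonded to O6.

Which bonds have to change? C9-C1 forms, C8-O6 forms, C9-C8 drops to a single bond and C1-O6 drops to a single bond. What you get is a four-membered lactone ring, with the bromine and the difluoroethyl chain on neighbouring ring carbons.

So where is the fork? The bonds are the same on both paths, and you tell the paths apart by name. The cis lactone path is `O=[C:8]=[CH:9]Br.FC(F)C[CH:1]=[O:6]>>O=[C:8]1[C@H:9](Br)[C@H:1](CC(F)F)[O:6]1`, giving `O=C1O[C@@H](CC(F)F)[C@H]1Br`. The trans lactone path is `O=[C:8]=[CH:9]Br.FC(F)C[CH:1]=[O:6]>>O=[C:8]1[C@@H:9](Br)[C@H:1](CC(F)F)[O:6]1`, giving `O=C1O[C@@H](CC(F)F)[C@@H]1Br`. The bromine and the chain stand on the same side of the ring in the cis lactone and on opposite sides in the trans lactone.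

What would you expect from the structures alone? The forecaster pictured the aldehyde crossing the ketene as the ring closes. It reasoned that the chain would point out of the ketene plane toward the region over the carbonyl, and that it would keep clear of the bromine. The forecaster thought that a weak attractive contact between the bromine and the chain would help the same-side approach. The forecaster expected that the cis lactone path would have the lower barrier. It judged that the chain would be too small to reverse that preference, and it thought that the chain would still trim the gap. It guessed a figure for the gap by which the trans lactone path would lie above.

What follows is electronic energy at ωB97M-V/def2-TZVP on geometries from B3LYP-D3(BJ)/def2-SVP in the gas phase wherever nothing else is named, with each barrier counted from the separated molecules. Start with the barriers themselves. The blind forecast that the cis lactone path would have the lower barrier holds: the barrier in electronic energy above the separated molecules at ωB97M-V/def2-TZVP//B3LYP-D3(BJ)/def2-SVP in the gas phase on the cis lactone path, 18.5 kcal/mol, is lower than that on the trans lactone path, 20.3 kcal/mol. And the size of the gap? The blind forecast of 1.5 kcal/mol for the gap by which the cis lactone path would lie below the other, both barriers taken in electronic energy above the separated molecules at ωB97M-V/def2-TZVP//B3LYP-D3(BJ)/def2-SVP in the gas phase, came out 0.3 kcal/mol too small, which counts as a hit.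

Where does that leave the pair? The cis lactone path is favoured over the trans lactone path, of the paths computed, and the barrier in electronic energy above the separated molecules at ωB97M-V/def2-TZVP//B3LYP-D3(BJ)/def2-SVP in the gas phase of the cis lactone path lies 1.8 kcal/mol below that of the trans lactone path. A second pair of barriers belongs here: the barrier in electronic energy above the separated molecules at B3LYP-D3(BJ)/def2-SVP in the gas phase on the trans lactone path, 14.7 kcal/mol, and that on the cis lactone path, 14.2 kcal/mol, are about the same. What do the two products come to? In the calculation, the reaction energy in electronic energy between the separate, relaxed molecules of the two sides at ωB97M-V/def2-TZVP//B3LYP-D3(BJ)/def2-SVP in the gas phase on the trans lactone path, -37.1 kcal/mol, and that on the cis lactone path, -37.5 kcal/mol, are about the same.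

Now walk up to each saddle point. The bond orders are of Wiberg's kind, in the IAO basis, at B3LYP-D3(BJ)/def2-SVP. Take the cis lactone path: the optimised structure has lengths of 2.29 Å for C9-C1 and 1.82 Å for C8-O6 at the transition state of the cis lactone path. C9-C1 has covered 29% of the way to its product bond order, and C8-O6 has covered 37% of the way to its product bond order. Now the trans lactone path, which has lengths of 2.38 Å for C9-C1 and 1.72 Å for C8-O6 at the transition state of the trans lactone path. C9-C1 has covered 28% of the way to its product bond order, and C8-O6 has covered 46% of the way to its product bond order. Where do these saddle points sit along the way? The transition state is early in both paths.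

Now set the two side by side, one bond at a time. Begin with C9-C1: C9-C1 at the transition state of the cis lactone path, 2.29 Å, is shorter than that bond at the transition state of the trans lactone path, 2.38 Å. In bond order, the share of its change in bond order that C9-C1 has made at the transition state of the trans lactone path, 28%, and that at the transition state of the cis lactone path, 29%, are about the same. Then C8-O6: C8-O6 at the transition state of the cis lactone path, 1.82 Å, is longer than that bond at the transition state of the trans lactone path, 1.72 Å, and the share of its change in bond order that C8-O6 has made at the transition state of the cis lactone path, 37%, is smaller than that at the transition state of the trans lactone path, 46%.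

Does the barrier go along with the C8-O6 distance at the transition state here?

In this pair the lower barrier in electronic energy above the separated molecules at ωB97M-V/def2-TZVP//B3LYP-D3(BJ)/def2-SVP in the gas phase goes with the longer C8-O6 distance at the transition state.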